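`CO[C@@H:5](C)[CH2:2][O:4][CH:9]=[O:3]`

The carbon C5 carries a methoxy group, a methyl group and the hydrogen H5, and its neighbour C2 is a methylene carbon bound to O4, the alkyl-side oxygen of a formate group whose carbonyl oxygen is O3: `CO[C@@H:5](C)[CH2:2][O:4][CH:9]=[O:3]>>CO[C:5](C)=[CH2:2].[O:4]=[CH:9][OH:3]`. As drawn, from left to right, this step is an ester pyrolysis (syn elimination of an acid from a carboxylic or carbonic ester). The left side holds one molecule, the formate ester `CO[C@@H:5](C)[CH2:2][O:4][CH:9]=[O:3]`, drawn with a defined configuration at C5. The right side holds two molecules, the enol ether `[CH2:2]=[C:5](C)OC` and formic acid `[O:4]=[CH:9][OH:3]`. The bond H5-O3 forms, with H5 passing from C5 to the carbonyl oxygen of the ester. H5-C5 breaks, and C2-O4 breaks, which detaches the formate unit from the carbon chain. C5-C2 rises to a double bond, the one of the enol ether, and C5 carries no configuration there. O4-C9 rises to a double bond, and O4 is the carbonyl oxygen of the acid. C9-O3 drops to a single bond, and O3, now bearing the former H5, is the hydroxyl oxygen of the acid. A reaction energy is the difference between the separate, relaxed molecules of the two sides; the energies are electronic, in the gas phase; one set of geometries, optimised at B3LYP-D3(BJ)/def2-SVP, serves both levels. For this step the calculation gives a reaction energy of 13.3 kcal/mol at B3LYP-D3(BJ)/def2-SVP and of 7.7 kcal/mol at B3LYP-D3(BJ)/def2-TZVP, a shift of -5.6 kcal/mol. In this class, with 220 steps counted, the shift has a median of -5.3 kcal/mol, eight of ten from -6.3 kcal/mol to -4.7 kcal/mol; this step is among those counted and lies inside that span. As to a further step of the class, the estimate of the reaction energy at B3LYP-D3(BJ)/def2-TZVP is the value at B3LYP-D3(BJ)/def2-SVP less 5.3 kcal/mol, with a margin of 1.0 kcal/mol (how far that span reaches from its median); it is the shift's spread that the margin measures: how near either level comes to the true value is another matter. This step by the rule: 13.3 kcal/mol less 5.3 kcal/mol comes to 8.0 kcal/mol, where B3LYP-D3(BJ)/def2-TZVP gives 7.7 kcal/mol; the difference, 0.3 kcal/mol, is inside the margin.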